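I read the groups first. In `C/[C:2](CC#N)=[S+:3]\[O-:4].COC(=O)[CH:8]=[CH2:5]>>COC(=O)[C@H:8]1[O:4][S:3][C@:2](C)(CC#N)[CH2:5]1`, C2 carries a methyl group and a cyanomethyl group, S3 holds O4, C8 carries the ester group, and C5 is a plain methylene end. I commit to the bond list now. C2-C5 is a new bond, and O4-C8 is a new bond. C2-S3 drops to a single bond, and C5-C8 drops to a single bond. The product ring has five members: C2, S3, O4, C8 and C5.

The step drawn here, read from left to right, is a 1,3-dipolar cycloaddition of a sulfine (a thiocarbonyl oxide) to an alkene.

What would a forecaster make of this from the structures? The forecaster reasoned that the ester group would ease the barrier against an unactivated alkene. It reasoned that the two groups on C2 would push the barrier somewhat higher. The forecaster thought that two pi bonds becoming two sigma bonds would be strongly favorable. It expected the weak sulfur-oxygen bond in the ring to keep the release moderate. It expected the sulfine's lost stabilization to do the same.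

Now I need an energy, so I fix the convention: the level is ωB97M-V/def2-TZVP//B3LYP-D3(BJ)/def2-SVP in the gas phase and the energies are given in electronic energy, unless something else is named; a barrier is counted from the separated molecules. The transition state computed for this step is the exo one. For the climb, the calculation finds a barrier of 21.3 kcal/mol in electronic energy above the separated molecules at ωB97M-V/def2-TZVP//B3LYP-D3(BJ)/def2-SVP in the gas phase. The blind forecast of 15.0 kcal/mol for the barrier in electronic energy above the separated molecules at ωB97M-V/def2-TZVP//B3LYP-D3(BJ)/def2-SVP in the gas phase lies 6.3 kcal/mol under the calculated value.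

Next I hold the geometries still and change only the method. Keeping the structures of the saddle point and of the minima on both sides as B3LYP-D3(BJ)/def2-SVP gave them, the barrier in electronic energy above the separated molecules in the gas phase is 10.1 kcal/mol at B3LYP-D3(BJ)/def2-SVP, 18.4 kcal/mol at B3LYP-D3(BJ)/def2-TZVP, 18.0 kcal/mol at ωB97X-D/6-311+G(d,p), 23.7 kcal/mol at ωB97X-D/def2-TZVP and 21.3 kcal/mol at ωB97M-V/def2-TZVP.

I take the shifts one at a time. Set against B3LYP-D3(BJ)/def2-SVP, B3LYP-D3(BJ)/def2-TZVP//B3LYP-D3(BJ)/def2-SVP raises the barrier, counted from the separated molecules, by 8.3 kcal/mol, both in electronic energy in the gas phase. Now the second one. Set against B3LYP-D3(BJ)/def2-SVP, ωB97X-D/6-311+G(d,p)//B3LYP-D3(BJ)/def2-SVP raises the barrier, counted from the separated molecules, by 8.0 kcal/mol, both in electronic energy in the gas phase. One more remains. Set against B3LYP-D3(BJ)/def2-SVP, ωB97X-D/def2-TZVP//B3LYP-D3(BJ)/def2-SVP raises the barrier, counted from the separated molecules, by 13.6 kcal/mol, both in electronic energy in the gas phase.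

Now I add the continuum media. Going from the gas phase to a conductor-like polarizable continuum model of acetonitrile at B3LYP-D3(BJ)/def2-SVP, in electronic energy, raises the barrier, counted from the separated molecules, by 1.5 kcal/mol. Going from the gas phase to the SMD (solvation model based on density) continuum model of acetonitrile at B3LYP-D3(BJ)/def2-SVP, in electronic energy, moves the barrier, counted from the separated molecules, by 1.0 kcal/mol, which counts as about the same. Two more settings remain. Going from the gas phase to a conductor-like polarizable continuum model of toluene at B3LYP-D3(BJ)/def2-SVP, in electronic energy, moves the barrier, counted from the separated molecules, by 0.9 kcal/mol, which counts as about the same. Going from the gas phase to the SMD (solvation model based on density) continuum model of toluene at B3LYP-D3(BJ)/def2-SVP, in electronic energy, raises the barrier, counted from the separated molecules, by 1.2 kcal/mol.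

Where does the step lead? I begin with the ends of the path. The path closes with a -25.7 kcal/mol reaction energy in electronic energy between the minima at the two ends of the path at B3LYP-D3(BJ)/def2-SVP in the gas phase. Next comes a -22.8 kcal/mol reaction energy in electronic energy between the minima at the two ends of the path at ωB97M-V/def2-TZVP//B3LYP-D3(BJ)/def2-SVP in the gas phase. The calculation also holds a -30.5 kcal/mol reaction energy in electronic energy between the separate, relaxed molecules of the two sides at ωB97M-V/def2-TZVP//B3LYP-D3(BJ)/def2-SVP in the gas phase. The blind forecast of -30.0 kcal/mol for the reaction energy in electronic energy between the separate, relaxed molecules of the two sides at ωB97M-V/def2-TZVP//B3LYP-D3(BJ)/def2-SVP in the gas phase lies 0.5 kcal/mol over the calculated value and counts as a hit.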